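Which bonds have to be made and which broken in `CS(=O)(=O)[C-:6]([N+:9](C)=[CH2:4])[C:3](C(F)F)=[O:5]>>CS(=O)(=O)[C:6]1=[C:3](C(F)F)[O:5][CH2:4][N:9]1C`?

The step drawn here, read from left to right, is a ring closure of an acyl azomethine ylide to a 4-oxazoline.

C4-O5 is the one bond that forms, and none of the drawn bonds breaks. N9-C4 drops to a single bond, C3-O5 drops to a single bond, and C6-C3 rises to a double bond.

What sits at the reacting atoms in the reactant? It is an open chain with two formal charges. C6 carries the negative charge and is bonded to N9, to C3 and to a methylsulfonyl group. N9 carries the positive charge, bears a methyl group, and is joined by its double bond to C4, a methylene carbon. C3 is a carbonyl carbon that bears a difluoromethyl group, and O5 is its oxygen.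

Which ring does the product hold? It is a neutral molecule with a five-membered ring of N9, C4, O5, C3 and C6. O5 is the one oxygen in that ring, and the ring's one double bond joins C3 and C6.

Barriers are heights above the reactant at its lowest located minimum; all barriers rest on electronic energies from B3LYP-D3(BJ)/def2-SVP; every structure stays as optimised in the gas phase; a solvent model changes the energy alone.

This step has a barrier of 4.5 kcal/mol in the gas phase and one of 5.9 kcal/mol in a conductor-like polarizable continuum model of toluene: the change of medium shifts the barrier by +1.4 kcal/mol.

Across the 43 steps counted in this class, the median of the shifts is +0.6 kcal/mol, and +0.2 kcal/mol to +1.0 kcal/mol is the span of eight in ten; this step, itself counted, lies above that span.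

If a further step of this class is in question, the estimate of the barrier in the conductor-like model of toluene is the value in the gas phase plus 0.6 kcal/mol, plus or minus 0.4 kcal/mol (so far does the span reach from its median); that margin is on the change of medium alone; with 0.4 kcal/mol of margin on 0.6 kcal/mol, eight cases of ten share the sign of the shift, while its size runs from +0.2 kcal/mol to +1.0 kcal/mol.

On the present step 4.5 kcal/mol plus 0.6 kcal/mol comes out at 5.1 kcal/mol; the calculation in the conductor-like model of toluene gives 5.9 kcal/mol, and that leaves 0.8 kcal/mol, outside the margin; with nothing added the gap would be 1.4 kcal/mol.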